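Student: How high is the barrier for the boat-shaped rearrangement of this allyl vinyl ether, and what does its transition state look like?

Tutor: Let us begin with the forecaster's first thought on seeing the structures, before any number was at hand. The forecaster reasoned that this would be a shift over six atoms in a single event. The starting material is `C=CCOC(=C)C1OCCO1`, and with labels on the reacting atoms it is written `C1COC([C:5]([O:3][CH2:6][CH:8]=[CH2:9])=[CH2:4])O1`. Read it atom by atom. O3 is bonded to C5 on one side and to the allyl carbon C6 on the other. C5 carries a double bond to C4, and it also carries a five-membered ring that holds two oxygen atoms. On the allyl side, C6 is joined to C8, and C8 has a double bond to C9. The product is `[CH2:6]=[CH:8][CH2:9][CH2:4][C:5](=[O:3])C1OCCO1`. To get there, C4-C9 forms and O3-C6 breaks. In the drawn structures C5-O3 rises to a double bond, and so does C6-C8. C4-C5 drops to a single bond, and C8-C9 does the same.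

Now the reasoning toward the barrier. The forecaster thought that the oxygen-bearing ring on C5 should take something off the barrier of the plain parent ether. It reasoned that a boat arrangement would cost extra compared with a chair. The two effects were expected to offset one another.

Then the distances. The forecaster pictured a saddle point with the breaking carbon-oxygen bond stretched beyond its resting length, while the forming carbon-carbon bond would still be long. It thought that the boat should push the two ends somewhat apart.

Finally the position along the path. The forecaster argued that a strong carbonyl group would replace a weaker single bond, so the reaction should release much energy. It concluded that the transition state should therefore be early.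

So much for reasoning from the drawing alone. We turn to the geometry of the saddle point, where the reacting atoms form a ring of six atoms in a boat shape. Take the bond that forms. The optimised structure has C4-C9 measuring 2.40 Å at the transition state, against C4-C9 measuring 1.53 Å at the product end of the path. The blind forecast of 2.25 Å for C4-C9 at the transition state is 0.15 Å shorter than the calculated value and counts as a hit. Next, the bond that breaks. It starts with O3-C6 measuring 1.42 Å at the reactant end of the path, and at the saddle point the calculation finds O3-C6 measuring 1.97 Å at the transition state. On this second distance, the forecast of 1.95 Å for O3-C6 is 0.02 Å shorter than the calculated value and counts as a hit.

Lengths tell only part of how far a bond has come, and bond orders tell the rest. A word on definitions is needed here: charges are IAO charges and bond orders are Wiberg bond orders in the IAO basis, at B3LYP-D3(BJ)/def2-SVP. At the saddle point there is a C4-C9 bond order of 0.30 at the transition state and an O3-C6 bond order of 0.40. Set against the whole change of each bond, C4-C9 stands at 30% of its change in bond order, and O3-C6 stands at 58% of its change in bond order. On average the two forming and breaking bonds stand at 44% of their change in bond order. The course of the path itself is also on hand: the path runs in one stage, and along the path C4-C9 lags behind O3-C6. As to where the saddle point lies, the blind forecast that the transition state would be early does not hold: this is a central transition state.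

That leaves your question about the height. The convention comes before the number: unless something else is named, an energy here is an electronic energy at ωB97M-V/def2-TZVP on geometries from B3LYP-D3(BJ)/def2-SVP in the gas phase, and a barrier is counted from the reactant at its lowest located minimum. Across the whole reaction, the computed balance is a reaction energy of -19.1 kcal/mol in electronic energy between the separate, relaxed molecules of the two sides at ωB97M-V/def2-TZVP//B3LYP-D3(BJ)/def2-SVP in the gas phase. For the climb to the boat saddle point, the result is a 35.5 kcal/mol barrier in electronic energy above the reactant at its lowest located minimum at ωB97M-V/def2-TZVP//B3LYP-D3(BJ)/def2-SVP in the gas phase. The blind forecast of 32.0 kcal/mol for the barrier in electronic energy above the reactant at its lowest located minimum at ωB97M-V/def2-TZVP//B3LYP-D3(BJ)/def2-SVP in the gas phase lies 3.5 kcal/mol under the calculated value.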